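At the reactant end of the path no bond has started to change, and two separate molecules stand there, written here with labels on the reacting atoms: `C/[N+:5]([CH2-:7])=[CH:6]\C#N.NC(=O)[CH:4]=[CH2:9]>>C[N:5]1[CH2:7][C@@H:4](C(N)=O)[CH2:9][C@@H:6]1C#N`.

As drawn, from left to right, this step is a 1,3-dipolar cycloaddition of an azomethine ylide to an alkene.

What does the first molecule bring? It is the azomethine ylide, and its reacting part is a chain of three atoms, C7, N5 and C6, with nitrogen in the middle. As drawn, N5 carries a positive formal charge and C7 a negative one. C7 is a methylene end with two hydrogens. C6 is drawn doubly bonded to the nitrogen, and it carries one hydrogen and the cyano group. A methyl group sits on N5, outside the chain.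

What does the second molecule bring? It is the alkene, and its double bond joins C4 and C9. C9 is a methylene end with two hydrogens and no other group. C4 carries one hydrogen and the carboxamide group, whose carbonyl carbon is bonded directly to it.

Which atoms of the two molecules meet? Two new bonds form in this step. C6-C9 forms between the carbon with the cyano group and the bare methylene end of the alkene. C7-C4 forms between the methylene end of the ylide and the carbon with the carboxamide group.

What becomes of the bonds already there? C9-C4 drops to a single bond, and so does N5-C6. No atom loses a neighbour on the way to the product, and no bond is marked as breaking.

What stands at the far end of the path? The product is a saturated five-membered ring of one nitrogen and four carbons. Going round it from the nitrogen, the atoms run N5, C7, C4, C9, C6 and back to N5. The methyl group stays on N5, the cyano group on C6 and the carboxamide group on C4. C4 and C6 are each drawn as a stereocentre, with C9 between them. The formal charges of the ylide are gone.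

What shape does the path pass through between these two ends? The transition state has the exo shape, with the carbonyl group of the carboxamide s-cis to the reacting C9-C4 double bond. Where on the path does it stand?

How far a bond has come means the share that it has made of its change in Wiberg bond order between the path's two ends; energies are electronic, at B3LYP-D3(BJ)/def2-SVP, in the gas phase, counted from the complex of the two partners. 1.6 kcal/mol is the barrier, -44.6 kcal/mol the reaction energy. At the saddle point C6-C9 measures 2.33 Å (bond order 0.29) and C7-C4 measures 2.54 Å (bond order 0.21). There the two forming bonds have come 22% of their way on the mean; in its class, 258 steps computed alike, the median is 27% and eight of ten lie between 20% and 30%: this step lies inside that span. Up to a reaction energy of -43.0 kcal/mol, their median, these steps make up the more downhill half, with saddle points at a median of 26%; the other half at 27%: within a point of each other: in this class the two halves do not part; this step is of the more downhill half. Three classes, computed alike and ordered by their median reaction energies, each with that median and, behind it, the median of how far the bonds have come at its saddle points: this step's own class, 258 steps: -43.0 kcal/mol, 27%; 342 steps of the kind a [2+2] cycloaddition of a ketene with a carbonyl compound to a beta-lactone: -30.7 kcal/mol, 34%; 67 steps of the kind a [1,7]-sigmatropic hydrogen shift: -3.7 kcal/mol, 49%. Within 7 points of the median of this step's class: there lie eight of ten or more of its steps, and so much a next step of the class has to allow for. For steps of this kind the more reliable ωB97M-V/def2-TZVP puts the reaction energy about 9 kcal/mol lower than B3LYP-D3(BJ)/def2-SVP does, which would make it about -54 kcal/mol for this step. At ωB97M-V/def2-TZVP the median reaction energy for this step's class would be about -52 kcal/mol in place of -43.0 kcal/mol.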